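`O=C[C@H:7]1[CH2:5][C:1](=O)[O:3]1`

An aldehyde group sits on C7, a lactone carbonyl on C1, and the methylene carbon C5 stands between them, in `O=C[C@H:7]1[CH2:5][C:1](=O)[O:3]1>>O=C[CH:7]=[CH2:5].O=[C:1]=[O:3]`. The step drawn here, read from left to right, is a loss of carbon dioxide from a beta-lactone ([2+2] cycloreversion to an alkene). In `O=C[C@H:7]1[CH2:5][C:1](=O)[O:3]1` these three carbons and O3 make up a four-membered ring, closed by O3 between C1 and C7. C7 also bears one hydrogen and is a stereocentre. Two bonds break, C5-C1 and C7-O3. C5-C7 rises to a double bond in `[CH2:5]=[CH:7]C=O`, an aldehyde whose alkene ends in the two hydrogens of C5. C7 is an alkene carbon in that product and carries no stereochemistry. O3-C1 rises to a double bond in `O=[C:1]=[O:3]`, whose second oxygen is the one already double-bonded to C1. The barriers told here are electronic energies, all at B3LYP-D3(BJ)/def2-SVP; every barrier is taken from the reactant at its lowest located minimum; the structures are the gas-phase ones throughout, and a solvent model is laid on them in single-point calculations. The barrier of this step is 38.9 kcal/mol in the gas phase, 38.8 kcal/mol in a conductor-like polarizable continuum model of toluene; the shift with the change of medium is -0.1 kcal/mol. Looking at all 172 counted steps of this class, this change of medium moves the barrier by -2.1 kcal/mol in the median; -3.5 kcal/mol to -0.3 kcal/mol covers eight of ten steps; this step, itself counted, lies above that span. As for a further step of this class, the class's rule gives that step's barrier in the conductor-like model of toluene as the one in the gas phase less 2.1 kcal/mol; the margin that goes with the estimate is 1.8 kcal/mol, the farthest that the span runs from its median; that margin is on the change of medium alone; more than half of the median shift is margin here (1.8 kcal/mol of 2.1 kcal/mol): the direction carries to a further step, the size much less so. Carried out on this step, the rule gives 38.9 kcal/mol less 2.1 kcal/mol, that is 36.8 kcal/mol; computed in the conductor-like model of toluene, the barrier is 38.8 kcal/mol, a distance of 2.0 kcal/mol, outside the margin; had nothing been taken off, only 0.1 kcal/mol would lie between the two: this step is served better without the rule.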